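`COC(=O)[c:1]1[n:3][n:4][cH:6][n:5][n:9]1.CO[C:10]#[CH:7]`

Two bonds to make, C1-C10 and C6-C7, and none drawn as breaking: `COC(=O)[c:1]1[n:3][n:4][cH:6][n:5][n:9]1.CO[C:10]#[CH:7]>>COC(=O)[C@@:1]12[N:3]=[N:4][C@@H:6]([N:5]=[N:9]1)[CH:7]=[C:10]2OC`. As drawn, from left to right, this step is a Diels-Alder reaction of an azine with an alkyne.

The azine `COC(=O)[c:1]1[n:3][n:4][cH:6][n:5][n:9]1` is a six-membered ring of four nitrogens and two carbons, running C1, N3, N4, C6, N5, N9. C1 carries the methyl ester group and C6 carries a hydrogen, and these two ring carbons are separated by two nitrogens on each side. The alkyne `[CH:7]#[C:10]OC` has a methoxy group on C10 and a hydrogen on C7. C10 bonds to C1 and C7 bonds to C6. In the same step, C1-N3, C1-N9, N4-C6 and N5-C6 each drop to a single bond, N3-N4 and N9-N5 each rise to a double bond, and C10-C7 drops from triple to double. The product `COC(=O)[C@:1]12[N:3]=[N:4][C@H:6]([CH:7]=[C:10]1OC)[N:5]=[N:9]2` is bicyclic: C1 and C6 are bridgeheads joined by three bridges of two atoms each, N3-N4, N9-N5 and C10-C7. C1 now bears the ester group, N3, N9 and C10; C6 bears its hydrogen, N4, N5 and C7.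

Geometries from B3LYP-D3(BJ)/def2-SVP; on them electronic energies in the gas phase, barriers from the separated molecules. Between B3LYP-D3(BJ)/def2-SVP and ωB97M-V/def2-TZVP this step's barrier moves by +6.9 kcal/mol: from 5.4 kcal/mol to 12.3 kcal/mol. Computed alike, 182 steps of its class show a median move of +4.5 kcal/mol; eight of ten moves range from +3.6 kcal/mol to +5.9 kcal/mol: this step lies over the upper end of that span. The barrier at ωB97M-V/def2-TZVP of a next step computed alike is estimated by its barrier at B3LYP-D3(BJ)/def2-SVP with the class's median added, give or take 1.4 kcal/mol: it held in eight of ten or more of these steps. With no median added, this step's two barriers, 5.4 kcal/mol and 12.3 kcal/mol, are 6.9 kcal/mol apart; the median puts the sum at 9.9 kcal/mol, a distance of 2.4 kcal/mol: outside the allowance. This step is itself among the 182 steps counted.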